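Student: How near did a forecast made from the structures alone come to the computed loss of sulfur dioxide from this fluorinated ring?

Tutor: Start with what the forecaster had in hand. It saw the structures, the bonds that change, the level and the medium, and it saw no number of the calculation: no energy, no distance, no bond order. So let us look at what it looked at. The step as drawn is `O=[S:3]1(=O)[CH2:1][CH:8]=[CH:9][C:10](F)=[CH:7][CH2:2]1>>O=[S:3]=O.F/[C:10](=[CH:9]/[CH:8]=[CH2:1])[CH:7]=[CH2:2]`. As drawn, from left to right, this step is a cheletropic loss of sulfur dioxide from a 2,7-dihydrothiepine 1,1-dioxide to a hexa-1,3,5-triene whose middle double bond is cis along the chain.

Read the drawing atom by atom. The ring has seven members: S3, C1, C8, C9, C10, C7 and C2. Sulfur carries two oxygens, and the fluorine is bonded to C10. The ring holds two double bonds, one between C8 and C9 and one between C10 and C7. C1 and C2 are the two methylene carbons bonded to sulfur. On the right of the arrow sulfur has left with both its oxygens, so C1-S3 and C2-S3 break. C1-C8, C9-C10 and C7-C2 each rise to a double bond, while C8-C9 and C10-C7 each drop to a single bond.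

Now the forecaster's reasoning. The forecaster reasoned that the fluorine on C10 would spoil the symmetry of the ring. It expected C7 to take on its new double bond a little more willingly, and it expected C2-S3 to stretch a little further than C1-S3. Both bonds should stretch well past a normal carbon-sulfur single bond and should stop short of breaking. The forecaster judged the product side to lie strongly downhill, and it concluded that the transition state would be central, neither reactant-like nor product-like. The forecaster argued that a flexible seven-membered ring and a well-conjugated triene would ease the climb, and it guessed a figure for the barrier on those grounds.

Now the calculation, one question at a time, beginning with the two bonds that break. The optimised structure starts from a C1-S3 distance of 1.85 Å at the reactant end of the path and a C2-S3 distance of 1.85 Å. Next comes a C1-S3 distance of 2.24 Å at the transition state, and the forecast of 2.38 Å for C1-S3 came out 0.14 Å too long, which counts as a hit. The other methylene carbon shows a C2-S3 distance of 2.50 Å. The forecast of 2.46 Å for C2-S3 came out 0.04 Å too short, which counts as a hit.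

Distances are one measure, and electrons give another. To follow how far each bond has come, note that charges are IAO charges and bond orders are Wiberg bond orders in the IAO basis, at B3LYP-D3(BJ)/def2-SVP. The two bonds to sulfur appear as C1-S3 with a bond order of 0.34 at the transition state and C2-S3 with a bond order of 0.21. Along the carbon chain the calculation has C1-C8 with a bond order of 1.44, C9-C10 with a bond order of 1.44 and C7-C2 with a bond order of 1.58. The remaining two ring bonds show C8-C9 with a bond order of 1.37 and C10-C7 with a bond order of 1.27.

Look at the charges next, each atom at both points. On sulfur the calculation places a charge of 1.91 e on S3 at the reactant end of the path, then a charge of 1.48 e on S3 at the transition state. C1 shows a charge of -0.45 e on C1 at the reactant end of the path, then a charge of -0.35 e on C1 at the transition state. C2 shows a charge of -0.44 e on C2 at the reactant end of the path, then a charge of -0.28 e on C2 at the transition state.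

That brings us to the position of the saddle point along the path. C1-S3 has covered 56% of the way to its product bond order, and C2-S3 has covered 71% of the way to its product bond order. The two breaking bonds have made 64% of their change in bond order on average. On the position itself, the blind forecast that the transition state would be central does not hold: the transition state is late. Along the path the bonds change in one stage.

The last question is the height of the climb. For this, energies are given in free energy (low modes after Grimme, 1 M) at M06-2X/def2-TZVP//B3LYP-D3(BJ)/def2-SVP in the gas phase, unless something else is named, and a barrier is counted from the minimum at the reactant end of the path. Between the two ends, the calculation places a reaction energy of 16.2 kcal/mol in free energy (low modes after Grimme, 1 M) between the minima at the two ends of the path at M06-2X/def2-TZVP//B3LYP-D3(BJ)/def2-SVP in the gas phase. At this level and between these minima, the guess that the product side lies strongly downhill does not hold: the step is uphill. A continuum around the molecule comes in next. Going from the gas phase to the SMD (solvation model based on density) continuum model of acetonitrile at B3LYP-D3(BJ)/def2-SVP, in electronic energy, raises the barrier, counted from the reactant at its lowest located minimum, by 1.3 kcal/mol. Going from the gas phase to the SMD (solvation model based on density) continuum model of toluene at B3LYP-D3(BJ)/def2-SVP, in electronic energy, moves the barrier, counted from the reactant at its lowest located minimum, by 0.6 kcal/mol, which counts as about the same. Back in the isolated molecule, keeping the structures of the saddle point and of the minima on both sides as B3LYP-D3(BJ)/def2-SVP gave them, the barrier in free energy (low modes after Grimme, 1 M) above the minimum at the reactant end of the path in the gas phase is 15.8 kcal/mol at B3LYP-D3(BJ)/def2-SVP, 16.6 kcal/mol at B3LYP/6-31G(d), 20.8 kcal/mol at B3LYP-D3(BJ)/def2-TZVP, 24.2 kcal/mol at PBE0-D3(BJ)/def2-SVP and 30.1 kcal/mol at M06-2X/def2-TZVP. The blind forecast of 27.0 kcal/mol for the barrier in free energy (low modes after Grimme, 1 M) above the minimum at the reactant end of the path at M06-2X/def2-TZVP//B3LYP-D3(BJ)/def2-SVP in the gas phase came out 3.1 kcal/mol too low.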